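Trust nothing yet, not even the drawing. Start at the reactant end of the path, with the structures alone: `Clc1ccccc1[N+:5](=[CH2:7])[CH-:2]/[CH:10]=[CH:8]\[CH3:3]>>Clc1ccccc1[N:5]([CH3:7])/[CH:2]=[CH:10]\[CH:8]=[CH2:3]`. On the left, N5 carries the positive charge and a double bond to C7, a methylene carbon. N5 also holds the benzene ring, whose neighbouring ring carbon bears the chlorine. C2 carries the negative charge and is bonded to N5 and to C10. C10 and C8 share a double bond, and C8 holds C3, a methyl carbon, which bears H3. The right side differs at these atoms. The former H3 stands on C7 there, and C7 has become a methyl carbon. N5 and C2 carry no charge there. The ring and its chlorine are drawn alike on both sides. Bond by bond, then: H3-C7 forms and H3-C3 breaks. C3-C8 rises to a double bond, and so does C10-C2. C8-C10 drops to a single bond, and so does N5-C7. The step drawn here, read from left to right, is a [1,6] shift of hydrogen from a methyl group, cis to the dipole on the far carbon of the vinyl group, to the methylene end of a vinyl azomethine ylide, giving an N-methyl-1-aminodiene.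

The atoms to watch are H3, C3 and C7. A careful reader asks what kind of figure comes next: the level is B3LYP-D3(BJ)/def2-SVP in the gas phase, the energies are given in electronic energy and a barrier is counted from the minimum at the reactant end of the path, unless something else is named. The bond orders are of Wiberg's kind, in the IAO basis.

Take H3 at the opening of the stretch in which the bonds change: how long are H3-C7 and H3-C3 there, and what energy stands beside them? 1% into the stretch of the path in which the bonds change, the electronic energy at B3LYP-D3(BJ)/def2-SVP in the gas phase stands at 0.8 kcal/mol above the minimum at the reactant end of the path; H3-C7 is 1.97 Å long (bond order 0.10), H3-C3 is 1.13 Å long (0.85). The path runs in one stage. Where on that path does the transition state lie, with H3 between C3 and C7? The transition state lies at 40% of the stretch of the path in which the bonds change. How high is that transition state? The climb to it comes out as a 2.6 kcal/mol barrier at B3LYP-D3(BJ)/def2-SVP in the gas phase, in electronic energy, above the minimum at the reactant end of the path, beside a 5.6 kcal/mol barrier at ωB97M-V/def2-TZVP//B3LYP-D3(BJ)/def2-SVP in the gas phase, in electronic energy, above the minimum at the reactant end of the path. And how far have H3-C7 and H3-C3 changed at that transition state? At the transition state the two forming and breaking bonds stand, on average, at 30% of their change in bond order; under 40% counts as early and over 60% as late, so it is early; the per cent of the stretch measures something else, the place on the way.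

What stands at H3 beyond the transition state: which lengths, which bond orders, and which energy? 76% into the stretch of the path in which the bonds change, the electronic energy at B3LYP-D3(BJ)/def2-SVP in the gas phase stands at 13.6 kcal/mol below the minimum at the reactant end of the path; H3-C7 is 1.12 Å long (bond order 0.82), H3-C3 is 1.73 Å long (0.11). At 76% of that stretch the path is not yet at its end: the energy there lies 11.3 kcal/mol above the minimum at the product end of the path. For the step as drawn, the calculation gives a -24.9 kcal/mol reaction energy at B3LYP-D3(BJ)/def2-SVP in the gas phase, in electronic energy, between the minima at the two ends of the path.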